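`c1ccc([C:7]#[N+:4][S-:1])cc1.CC[C:8]#[C:2]C`

What changes in this ring formation when the ethyl group on C8 of the alkyne is exchanged for a propyl group? The reaction as drawn is `c1ccc([C:7]#[N+:4][S-:1])cc1.CC[C:8]#[C:2]C>>CC[c:8]1[s:1][n:4][c:7](-c2ccccc2)[c:2]1C`. The sulfur-bearing partner `[S-:1][N+:4]#[C:7]c1ccccc1` meets the alkyne `C[C:2]#[C:8]CC`, and two bonds form: C7-C2 and S1-C8. The product `CC[c:8]1[s:1][n:4][c:7](-c2ccccc2)[c:2]1C` holds a five-membered ring. C7 carries the phenyl ring and C2 carries a methyl group, in both members of the pair.

The second member differs at one place. Its alkyne is `C[C:2]#[C:8]CCC`, with a propyl group on C8 where the first has an ethyl group, and its product is `CCC[c:8]1[s:1][n:4][c:7](-c2ccccc2)[c:2]1C`. The varied group therefore sits directly on an atom that gains a bond, the new one to S1. C2, at the other end of the triple bond, carries the same methyl group throughout.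

Three questions are open. Does the exchange reach the barrier? Does it touch S1-C8, the bond at the atom that bears the group, or C7-C2 at the other end? And does the end point of the step move?

The barrier is the place to begin. Unless something else is named, an energy here is an electronic energy at ωB97M-V/def2-TZVP on geometries from B3LYP-D3(BJ)/def2-SVP in the gas phase and a barrier is counted from the complex of the two partners. The ethyl member has a barrier of 20.9 kcal/mol in electronic energy above the complex of the two partners at ωB97M-V/def2-TZVP//B3LYP-D3(BJ)/def2-SVP in the gas phase for the ethyl member. The propyl member comes to a barrier of 21.9 kcal/mol in electronic energy above the complex of the two partners at ωB97M-V/def2-TZVP//B3LYP-D3(BJ)/def2-SVP in the gas phase for the propyl member. Set side by side in the calculation, the barrier in electronic energy above the complex of the two partners at ωB97M-V/def2-TZVP//B3LYP-D3(BJ)/def2-SVP in the gas phase of the propyl member lies 1.1 kcal/mol above that of the ethyl member.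

Now to the saddle points, one member at a time. Bond orders are Wiberg bond orders in the IAO basis, at B3LYP-D3(BJ)/def2-SVP. How does S1-C8, at the varied atom, stand against C7-C2? S1-C8 and C7-C2 are about equally far along at the transition state of the ethyl member. Turning to the propyl member, at the transition state of the propyl member, S1-C8 and C7-C2 are about equally far along.

Where on the path do these structures lie? The transition state is early in both members. And how do the two compare bond by bond? The two members are about the same in the mean share of their change in bond order that the two forming bonds have made, the share of its change in bond order that C7-C2 has made, the share of its change in bond order that S1-C8 has made and the synchronicity, all at the transition state.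

That leaves the end of the step. The reaction energy in electronic energy between the minima at the two ends of the path at ωB97M-V/def2-TZVP//B3LYP-D3(BJ)/def2-SVP in the gas phase for the propyl member, -74.7 kcal/mol, is higher than that for the ethyl member, -75.8 kcal/mol.

One further pair of numbers remains. The ethyl structure also shows a barrier of 19.0 kcal/mol in electronic energy above the complex of the two partners at B3LYP-D3(BJ)/def2-SVP in the gas phase for the ethyl member. The propyl structure shows a barrier of 20.1 kcal/mol in electronic energy above the complex of the two partners at B3LYP-D3(BJ)/def2-SVP in the gas phase for the propyl member.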